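`O=[C:5]=[C:4](F)F.COC(=O)CC[C:9]#[CH:7]`

Two bonds have to be made: C4-C7 and C5-C9, in `O=[C:5]=[C:4](F)F.COC(=O)CC[C:9]#[CH:7]>>COC(=O)CC[C:9]1=[CH:7][C:4](F)(F)[C:5]1=O`. No bond is drawn as breaking outright. C4-C5 drops to a single bond. C9-C7 goes from a triple bond in the alkyne to a double bond in the ring. C4 carries the two fluorines and C5 carries the oxygen. C7 carries the hydrogen and C9 carries the chain with the ester group. The ring of the product has four atoms.

As drawn, from left to right, this step is a [2+2] cycloaddition of a ketene with an alkyne to a cyclobutenone.

Now I want a number for the climb to the saddle point. What exactly do I call the barrier? Which kind of energy do I quote? How far does the number move when I change the kind? I take these one at a time, and I fix my convention now. Unless the sentence names something else, read every energy as electronic energy at ωB97M-V/def2-TZVP on geometries from B3LYP-D3(BJ)/def2-SVP in the gas phase and every barrier as measured from the separated molecules.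

The saddle point has a barrier of 8.8 kcal/mol at ωB97M-V/def2-TZVP//B3LYP-D3(BJ)/def2-SVP in the gas phase, in electronic energy, above the separated molecules. That is my starting number.

Next term. Zero-point energy is the vibrational energy a molecule keeps even in its lowest vibrational state. With this term included, the saddle point has a barrier of 9.4 kcal/mol at ωB97M-V/def2-TZVP//B3LYP-D3(BJ)/def2-SVP in the gas phase, in electronic energy with zero-point energy, above the separated molecules. Going from electronic energy to electronic energy with zero-point energy at B3LYP-D3(BJ)/def2-SVP in the gas phase moves the barrier, counted from the separated molecules, by 0.6 kcal/mol: the two values count as about the same.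

Then I write down a barrier of 8.9 kcal/mol at ωB97M-V/def2-TZVP//B3LYP-D3(BJ)/def2-SVP in the gas phase, in enthalpy, above the separated molecules. Going from electronic energy to enthalpy at B3LYP-D3(BJ)/def2-SVP in the gas phase moves the barrier, counted from the separated molecules, by 0.1 kcal/mol: the two values count as about the same.

Now free energy, on the plain harmonic treatment. I write down a barrier of 20.9 kcal/mol at ωB97M-V/def2-TZVP//B3LYP-D3(BJ)/def2-SVP in the gas phase, in free energy (harmonic, 1 atm), above the separated molecules. Going from electronic energy to free energy (harmonic, 1 atm) at B3LYP-D3(BJ)/def2-SVP in the gas phase raises the barrier, counted from the separated molecules, by 12.1 kcal/mol.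

Then the low modes. Their treatment after Grimme gives a barrier of 22.3 kcal/mol at ωB97M-V/def2-TZVP//B3LYP-D3(BJ)/def2-SVP in the gas phase, in free energy (low modes after Grimme, 1 atm), above the separated molecules. Going from electronic energy to free energy (low modes after Grimme, 1 atm) at B3LYP-D3(BJ)/def2-SVP in the gas phase raises the barrier, counted from the separated molecules, by 13.5 kcal/mol.

The standard state remains. I switch to the molar one and go back to the harmonic treatment. That gives a barrier of 19.0 kcal/mol at ωB97M-V/def2-TZVP//B3LYP-D3(BJ)/def2-SVP in the gas phase, in free energy (harmonic, 1 M), above the separated molecules. Going from electronic energy to free energy (harmonic, 1 M) at B3LYP-D3(BJ)/def2-SVP in the gas phase raises the barrier, counted from the separated molecules, by 10.2 kcal/mol.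

I bring the low modes back in and keep the molar standard state. I land on a barrier of 20.4 kcal/mol at ωB97M-V/def2-TZVP//B3LYP-D3(BJ)/def2-SVP in the gas phase, in free energy (low modes after Grimme, 1 M), above the separated molecules. Going from electronic energy to free energy (low modes after Grimme, 1 M) at B3LYP-D3(BJ)/def2-SVP in the gas phase raises the barrier, counted from the separated molecules, by 11.6 kcal/mol.

All of these belong to one and the same saddle point. Where does the step lead? I go on past the saddle point to the ring.

The step has a reaction energy of -71.4 kcal/mol at ωB97M-V/def2-TZVP//B3LYP-D3(BJ)/def2-SVP in the gas phase, in electronic energy, between the minima at the two ends of the path.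

The path shows a reaction energy of -70.0 kcal/mol at B3LYP-D3(BJ)/def2-SVP in the gas phase, in electronic energy, between the minima at the two ends of the path.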